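`C/[C:9](C1CC1)=[S+:1]\[O-:5].FC(F)(F)[C:7]#[CH:3]`

C9 of `C/[C:9](C1CC1)=[S+:1]\[O-:5]` carries a methyl and a cyclopropyl group and is double-bonded to S1, which bears a positive formal charge and holds O5, with its negative formal charge. In `FC(F)(F)[C:7]#[CH:3]` the triple bond joins C7, which carries the trifluoromethyl group, to C3, which carries a hydrogen. C9 and O5 are the two ends that must reach the alkyne, and either end can go to either alkyne carbon, so two products can be drawn. The substituted carbon at carbon path forms C9-C7 and O5-C3 and gives `C[C@@:9]1(C2CC2)[S:1][O:5][CH:3]=[C:7]1C(F)(F)F`, with the trifluoromethyl-bearing C7 bonded directly to C9 and the hydrogen-bearing C3 bonded to O5. The substituted carbon at oxygen path forms C9-C3 and O5-C7 and gives `C[C@@:9]1(C2CC2)[CH:3]=[C:7](C(F)(F)F)[O:5][S:1]1`, where the trifluoromethyl group stands on the carbon bonded to O5. In both products a five-membered ring holds C9, S1, O5 and the two former alkyne carbons, C9-S1 drops to a single bond, and C3-C7 drops from a triple to a double bond.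

The forecaster reasoned that O5 would be the nucleophilic end of the three-atom unit and that this unit would donate into the alkyne. It expected the alkyne's empty frontier orbital to lean toward C3 because attack there would leave negative character on C7, next to the trifluoromethyl group. That matching should pair O5 with C3 and C9 with C7. The forecaster argued that the trifluoromethyl group would then land next to a carbon already carrying two groups, and that this should carry a penalty. The forecaster judged that this penalty would eat into the electronic preference and would leave it standing. The forecaster expected that the substituted carbon at carbon path would have the lower barrier, with a gap remaining between the two paths. Energies are given in electronic energy at ωB97M-V/def2-TZVP//B3LYP-D3(BJ)/def2-SVP in the gas phase, unless something else is named, and a barrier is counted from the separated molecules. The blind forecast that the substituted carbon at carbon path would have the lower barrier holds: the barrier in electronic energy above the separated molecules at ωB97M-V/def2-TZVP//B3LYP-D3(BJ)/def2-SVP in the gas phase on the substituted carbon at carbon path, 18.2 kcal/mol, is lower than that on the substituted carbon at oxygen path, 20.8 kcal/mol.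

Turning to the saddle points, the reacting atoms form a ring of five atoms on each path. The charges are IAO charges and the bond orders are of Wiberg's kind, in the IAO basis, at B3LYP-D3(BJ)/def2-SVP. The transition state is early in both paths. One saddle point has 2.47 Å for C9-C7 and 1.96 Å for O5-C3 at the transition state of the substituted carbon at carbon path. The alkyne carbons there carry -0.21 e on C7 and -0.05 e on C3. The other saddle point has 2.30 Å for C9-C3 and 2.05 Å for O5-C7 at the transition state of the substituted carbon at oxygen path. Its alkyne carbons carry -0.23 e on C3 and -0.02 e on C7. At the atoms of the three-atom unit, the two paths are about the same in the charge on C9 and the charge on O5, all at the transition state.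

On the product side, the reaction energy in electronic energy between the separate, relaxed molecules of the two sides at ωB97M-V/def2-TZVP//B3LYP-D3(BJ)/def2-SVP in the gas phase on the substituted carbon at oxygen path, -53.6 kcal/mol, is higher than that on the substituted carbon at carbon path, -56.7 kcal/mol. For the two saddle points, the substituted carbon at carbon path is favoured over the substituted carbon at oxygen path, of the paths computed, and the barrier in electronic energy above the separated molecules at ωB97M-V/def2-TZVP//B3LYP-D3(BJ)/def2-SVP in the gas phase of the substituted carbon at oxygen path lies 2.6 kcal/mol above that of the substituted carbon at carbon path. As for the size of that separation, the blind forecast of 2.0 kcal/mol for the gap by which the substituted carbon at carbon path would lie below the other, both barriers taken in electronic energy above the separated molecules at ωB97M-V/def2-TZVP//B3LYP-D3(BJ)/def2-SVP in the gas phase, came out 0.6 kcal/mol too small, which counts as a hit. The barrier in electronic energy above the separated molecules at B3LYP-D3(BJ)/def2-SVP in the gas phase on the substituted carbon at carbon path, 7.3 kcal/mol, is lower than that on the substituted carbon at oxygen path, 11.5 kcal/mol.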